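Start with the bonds that have to be made and broken, and read them off by their labels in `CC(=O)Oc1ccc[c:3](-[c:4]2[n:6][o:2][c:1](=O)[o:7]2)c1>>CC(=O)Oc1ccc[c:3]([N:6]=[C:4]=[O:7])c1.O=[C:1]=[O:2]`. As drawn, from left to right, this step is a loss of carbon dioxide from a dioxazolone to an isocyanate (the Lossen type).

Take the left side. You have one molecule, a benzene ring with two substituents. An acetoxy group stands on one ring carbon. C3, meta to that carbon, carries the dioxazolone. What do you meet at C3? Both of its neighbours in the benzene ring bear hydrogen, and its third bond goes to C4.

What makes up the five-membered ring? Walk round it and you pass C4, N6, O2, C1 and O7, and O7 closes back onto C4. C4 is drawn with a double bond to N6 and bears no hydrogen. N6 bears no hydrogen either, and its single bond goes to O2. C1 is a carbonyl carbon: it carries an unlabelled oxygen outside the ring and stands between O2 and O7.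

How many bonds break? Three: C3-C4 breaks, N6-O2 breaks and C1-O7 breaks. How many form? One: the C3-N6 bond. Two further bonds change their order. C4-O7 rises to a double bond, and O2-C1 rises to a double bond.

What is new on the right side? There are two molecules. The benzene ring now bears N6 at C3, and N6 is the nitrogen of an isocyanate group, with C4 doubly bonded to both N6 and O7. C1 departs with O2 and the unlabelled oxygen as carbon dioxide, `O=C=O`. The acetoxy group appears on no list of changing bonds, and it stays meta to C3.

Counted from the reactant at its lowest located minimum: electronic energies, gas phase, geometries from B3LYP-D3(BJ)/def2-SVP throughout. This step's barrier reads 42.3 kcal/mol at B3LYP-D3(BJ)/def2-SVP and 37.3 kcal/mol at B3LYP-D3(BJ)/def2-TZVP, a move by -5.0 kcal/mol. Eight of ten of the 132 steps of its class computed alike show a move between -4.5 kcal/mol and -3.1 kcal/mol, with a median of -3.9 kcal/mol: this step lies under the lower end of that span. In eight of ten or more of these steps the class's median, added to the barrier at B3LYP-D3(BJ)/def2-SVP, gave the barrier at B3LYP-D3(BJ)/def2-TZVP to within 0.8 kcal/mol: on a next step of the class computed alike allow for that much. Tried on this step: 38.4 kcal/mol expected, 37.3 kcal/mol found at B3LYP-D3(BJ)/def2-TZVP: off by 1.1 kcal/mol, outside the allowance.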